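Notes on this step, drawn as `Cl[C:6]1=[CH:8]C[CH:5]=[CH:9]1.CC/[CH:1]=[N:7]/C>>CC[C@@H:1]1[C@H:8]2C[C@H:5]([CH:9]=[C:6]2Cl)[N:7]1C`. Start with the drawing. On the five-membered ring, chlorine sits on C6, flanked by C8 and C9. C8 and C5 carry only hydrogen, and a methylene bridges them. On the imine, C1 carries an ethyl group and N7 a methyl group. C8-C1 and C5-N7 are the new bonds. C1-N7 drops to a single bond, C8-C6 drops to a single bond, C9-C5 drops to a single bond, and C6-C9 rises to a double bond. The transition state here is endo, with ethyl as the reference group, and its reacting atoms form a ring of six atoms.

As drawn, from left to right, this step is a hetero-Diels-Alder reaction of a diene with a heterodienophile.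

How high should the climb be? The forecaster reasoned that an imine with only alkyl groups would be a reluctant partner. It judged the chlorine on C6 a mild perturbation of the diene that offers no real activation. From the structures one would expect a barrier above those of activated cycloadditions, and the locked ring of the diene should keep it from becoming extreme. The forecaster expected the reaction energy to favour the adduct. The forecaster reasoned that trading a carbon-nitrogen pi bond for a sigma bond would gain less than the carbon-carbon case, so the step should run downhill only modestly.

Now the calculation. Unless something else is named, an energy here is an electronic energy at ωB97M-V/def2-TZVP on geometries from B3LYP-D3(BJ)/def2-SVP in the gas phase and a barrier is counted from the separated molecules. For this saddle point the calculation finds a barrier that comes to 26.6 kcal/mol above the separated molecules, in electronic energy at ωB97M-V/def2-TZVP//B3LYP-D3(BJ)/def2-SVP in the gas phase. The blind forecast of 26.0 kcal/mol for the barrier in electronic energy above the separated molecules at ωB97M-V/def2-TZVP//B3LYP-D3(BJ)/def2-SVP in the gas phase turned out 0.6 kcal/mol too low, which counts as a hit.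

Next question: what do the other levels give? With the saddle point and the minima on both sides kept as optimised at B3LYP-D3(BJ)/def2-SVP, the barrier in electronic energy above the separated molecules in the gas phase comes to 21.7 kcal/mol at B3LYP-D3(BJ)/def2-SVP, 26.7 kcal/mol at M06-2X/def2-TZVP, 27.0 kcal/mol at ωB97X-D/6-311+G(d,p), 25.1 kcal/mol at ωB97X-D/def2-SVP and 26.6 kcal/mol at ωB97M-V/def2-TZVP. Shift by shift, in electronic energy in the gas phase, the change from B3LYP-D3(BJ)/def2-SVP to M06-2X/def2-TZVP//B3LYP-D3(BJ)/def2-SVP raises the barrier, counted from the separated molecules, by 5.0 kcal/mol. Then, in electronic energy in the gas phase, the change from B3LYP-D3(BJ)/def2-SVP to ωB97X-D/6-311+G(d,p)//B3LYP-D3(BJ)/def2-SVP raises the barrier, counted from the separated molecules, by 5.3 kcal/mol. And in electronic energy in the gas phase, the change from B3LYP-D3(BJ)/def2-SVP to ωB97X-D/def2-SVP//B3LYP-D3(BJ)/def2-SVP raises the barrier, counted from the separated molecules, by 3.4 kcal/mol.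

Solvent comes last. At B3LYP-D3(BJ)/def2-SVP, in electronic energy, a conductor-like polarizable continuum model of acetonitrile in place of the gas phase raises the barrier, counted from the separated molecules, by 1.2 kcal/mol. At B3LYP-D3(BJ)/def2-SVP, in electronic energy, the SMD (solvation model based on density) continuum model of acetonitrile in place of the gas phase raises the barrier, counted from the separated molecules, by 1.8 kcal/mol. At B3LYP-D3(BJ)/def2-SVP, in electronic energy, a conductor-like polarizable continuum model of toluene in place of the gas phase moves the barrier, counted from the separated molecules, by 0.7 kcal/mol: the two values count as about the same. At B3LYP-D3(BJ)/def2-SVP, in electronic energy, the SMD (solvation model based on density) continuum model of toluene in place of the gas phase raises the barrier, counted from the separated molecules, by 1.7 kcal/mol.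

Where does the step lead? The path ends with a -12.4 kcal/mol reaction energy between the minima at the two ends of the path, in electronic energy at ωB97M-V/def2-TZVP//B3LYP-D3(BJ)/def2-SVP in the gas phase. It also shows a -8.9 kcal/mol reaction energy between the minima at the two ends of the path, in electronic energy at B3LYP-D3(BJ)/def2-SVP in the gas phase. The calculation adds a -16.8 kcal/mol reaction energy between the separate, relaxed molecules of the two sides, in electronic energy at ωB97M-V/def2-TZVP//B3LYP-D3(BJ)/def2-SVP in the gas phase. The blind forecast of -12.0 kcal/mol for the reaction energy in electronic energy between the separate, relaxed molecules of the two sides at ωB97M-V/def2-TZVP//B3LYP-D3(BJ)/def2-SVP in the gas phase turned out 4.8 kcal/mol too high.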